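Read the drawing before anything else: `[N+]([O-])(=O)c1c([c:2]c(OC[CH:7]=[CH2:5])cc1)/C=C/C(c1ccccc1NC(NS(=O)(=O)c1ccc(C)cc1)=O)=O>>c1([N+](=O)[O-])c([c:2]2c(cc1)OC[CH:7][CH2:5]2)/C=C/C(c1c(cccc1)NC(=O)NS(c1ccc(C)cc1)(=O)=O)=O`. C2 is a carbon of the aromatic ring with an open valence and no hydrogen. One neighbour of C2 carries the allyloxy group, the other carries the enone side chain, and the nitro group sits on the next ring carbon along from that side chain. The allyl group hangs from oxygen through a methylene, then C7, then the terminal methylene C5. The sulfonylurea arm is joined through the ketone and holds none of these atoms.

The drawing shows a closure of a six-membered ring by an aryl radical on an allyl group.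

In the drawn product, C5-C2 forms and C5-C7 becomes single. The open valence moves to C7, and C5 is now tied to the ring. How wide is the gap between C5 and C2 in the transition structure? How much has C5-C7 stretched there? How large is the barrier, and how far down does the step finish?

The allyl double bond shows C5-C7 measuring 1.32 Å in the path's first minimum. Beside that stand a C5-C2 distance of 2.29 Å at the saddle and a C5-C7 distance of 1.35 Å at the transition state. The closed ring has C5-C2 at 1.51 Å at the product end and a C5-C7 distance of 1.48 Å at the path's end.

Now the energies. Here, gas-phase free energy (298 K and 1 atm, low modes treated after Grimme) is meant, counted from the minimum at the start of the path. Both energies and geometries were computed with OrbMol v2, which is a neural network potential. The ring closure comes with a 7.1 kcal/mol barrier. The step finishes with a -33.6 kcal/mol reaction energy between the two end minima. The path started from one starting conformer. The potential was built to copy ωB97M-V in def2-TZVPD.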